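I start from the drawing: `C[c:10]1[n:6][n:8][cH:11][n:4][n:2]1.Br[C:1]#[CH:9]>>C[C@:10]12[N:6]=[N:8][C@H:11]([N:4]=[N:2]1)[C:1](Br)=[CH:9]2`.

Two bonds have to be made, C10-C9 and C11-C1, and no bond breaks outright. Now I check the partners. The ring of `C[c:10]1[n:6][n:8][cH:11][n:4][n:2]1` has six atoms, four of them nitrogen: N2, N4, N6 and N8. C10 carries the methyl group and C11 a hydrogen. Two nitrogens stand between them on each side of the ring, N6 and N8 on one, N2 and N4 on the other. In `[CH:9]#[C:1]Br`, C1 carries the bromine, C9 carries a hydrogen, and C9-C1 is a triple bond. In the product, C9-C1 is a double bond. C10-N2, C10-N6, N4-C11 and N8-C11 drop to single bonds. N2-N4 and N6-N8 rise to double bonds. That is the whole bookkeeping.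

As drawn, from left to right, this step is a Diels-Alder reaction of an azine with an alkyne.

Now I fix where the structures come from. The saddle point and the minima on both sides were optimised at B3LYP-D3(BJ)/def2-SVP in gas phase. Every other level is a single point on those geometries. Three things stay open. How high is the saddle point above the two molecules? How far does that height differ from level to level? And what is the reaction energy at each level?

I need a convention for the numbers. Energies are given in electronic energy at B3LYP-D3(BJ)/def2-SVP in the gas phase and a barrier is counted from the separated molecules, unless something else is named.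

I take the shifts one name at a time. Set against B3LYP-D3(BJ)/def2-SVP, B3LYP/def2-SVP//B3LYP-D3(BJ)/def2-SVP raises the barrier, counted from the separated molecules, by 8.2 kcal/mol; both barriers are in electronic energy in the gas phase.

On to the next name. Set against B3LYP-D3(BJ)/def2-SVP, M06-2X/6-31G(d)//B3LYP-D3(BJ)/def2-SVP raises the barrier, counted from the separated molecules, by 1.2 kcal/mol; both barriers are in electronic energy in the gas phase.

I keep that name and change the basis set. Set against B3LYP-D3(BJ)/def2-SVP, M06-2X/def2-TZVP//B3LYP-D3(BJ)/def2-SVP raises the barrier, counted from the separated molecules, by 4.3 kcal/mol; both barriers are in electronic energy in the gas phase.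

The last name comes with two basis sets as well. Set against B3LYP-D3(BJ)/def2-SVP, PBE0-D3(BJ)/def2-SVP//B3LYP-D3(BJ)/def2-SVP lowers the barrier, counted from the separated molecules, by 2.3 kcal/mol; both barriers are in electronic energy in the gas phase.

One basis set remains. Set against B3LYP-D3(BJ)/def2-SVP, PBE0-D3(BJ)/def2-TZVP//B3LYP-D3(BJ)/def2-SVP moves the barrier, counted from the separated molecules, by 0.8 kcal/mol: the two values count as about the same; both barriers are in electronic energy in the gas phase.

Now the barriers themselves, in the same order of levels. The barrier in electronic energy above the separated molecules in the gas phase, always with the saddle point and the minima on both sides as optimised at B3LYP-D3(BJ)/def2-SVP, comes to 15.2 kcal/mol at B3LYP-D3(BJ)/def2-SVP, 23.4 kcal/mol at B3LYP/def2-SVP, 16.4 kcal/mol at M06-2X/6-31G(d), 19.5 kcal/mol at M06-2X/def2-TZVP, 12.9 kcal/mol at PBE0-D3(BJ)/def2-SVP and 14.4 kcal/mol at PBE0-D3(BJ)/def2-TZVP.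

I move on to the bridged product and the third question. For the step as drawn, the calculation has a reaction energy of -44.8 kcal/mol in electronic energy between the separate, relaxed molecules of the two sides at B3LYP-D3(BJ)/def2-SVP in the gas phase. Beside it I set a reaction energy of -37.0 kcal/mol in electronic energy between the separate, relaxed molecules of the two sides at B3LYP/def2-SVP//B3LYP-D3(BJ)/def2-SVP in the gas phase. The next pair is a reaction energy of -48.1 kcal/mol in electronic energy between the separate, relaxed molecules of the two sides at M06-2X/6-31G(d)//B3LYP-D3(BJ)/def2-SVP in the gas phase and a reaction energy of -41.3 kcal/mol in electronic energy between the separate, relaxed molecules of the two sides at M06-2X/def2-TZVP//B3LYP-D3(BJ)/def2-SVP in the gas phase. The final pair is a reaction energy of -53.2 kcal/mol in electronic energy between the separate, relaxed molecules of the two sides at PBE0-D3(BJ)/def2-SVP//B3LYP-D3(BJ)/def2-SVP in the gas phase and a reaction energy of -50.4 kcal/mol in electronic energy between the separate, relaxed molecules of the two sides at PBE0-D3(BJ)/def2-TZVP//B3LYP-D3(BJ)/def2-SVP in the gas phase.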